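What could the forecaster see, and what not? It saw the two reactants, `[CH2:3]=[CH2:8]` and `C=C(C)[C:7](O)([OH:2])[NH:1]C`, the two products, `C=C(C)[C:7](O)=[O:2]` and `C[NH:1][CH2:8][CH3:3]`, and the list of bonds that change. It saw no energy, no length and no bond order.

What do the drawn structures say? C7 carries two hydroxyl groups, the methylamino nitrogen N1 and an isopropenyl group. C3-H2 forms and C8-N1 forms, while H2-O2 breaks and N1-C7 breaks. C7-O2 rises to a double bond, and C8-C3 drops to a single bond. The six reacting atoms are C3, C8, N1, C7, O2 and H2.

How high would the barrier be? The forecaster reasoned that the alkene carries no group that would invite attack by N1 or make C3 ready to take up H2. It expected some help from the lone pair on N1, which could begin to bond to C8 while N1-C7 was still partly intact. The forecaster thought that the hydroxyl group remaining on C7 would steady the positive character arising there. It reasoned that counting from separate reactants would take something off the figure for related six-membered transfers to simple alkenes.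

How would the two breaking bonds look? The forecaster argued that N1-C7 should be strongly stretched, because the two oxygens on C7 would assist its cleavage. It expected H2 to be partly handed over, with H2-O2 stretched beyond its reactant length.

Where would the transition state lie? The forecaster judged that the reorganisation needed at the alkene should make it central, with both breaking bonds expected to be substantially but incompletely broken.

The energies are electronic energies at B3LYP-D3/TZVP in the gas phase, each side as the set optimised it, each molecule on its own: the energies and the saddle point come from the RGD1 data set, which assigned the saddle point to this reaction with a trained classifier and reports no path followed from it at a DFT level. Ours are the bond orders (Wiberg, IAO basis) and the IAO charges, at B3LYP-D3(BJ)/def2-SVP on the set's geometries.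

What are the energies? For the step as a whole the data set has a -27.2 kcal/mol reaction energy. The way back has a reverse barrier of 55.9 kcal/mol above the separate products. In the forward direction the saddle point stands for a barrier above the separate reactants that comes to 28.7 kcal/mol. The blind forecast of 41.0 kcal/mol for the barrier came out 12.3 kcal/mol too high.

How long is the bond from oxygen to hydrogen? The optimised saddle point has an H2-O2 distance of 1.18 Å at the transition state, beside a C3-H2 distance of 1.46 Å. On this oxygen-hydrogen length, the forecast of 1.20 Å for H2-O2 came out 0.02 Å too long, which counts as a hit.

And the bond from nitrogen to C7? The same structure shows an N1-C7 distance of 1.54 Å and a C8-N1 distance of 1.88 Å. The forecast of 2.00 Å for N1-C7 came out 0.46 Å too long.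

What do the bond orders add? Among the breaking bonds, the bond order of H2-O2 at the transition state, 0.47, is smaller than that of N1-C7, 0.85. The two bonds that only change order show a C7-O2 bond order of 1.12 at the transition state and a C8-C3 bond order of 1.33.

How far has each bond come? For the hydrogen's two bonds, H2-O2 has made 44% of its change in bond order, and C3-H2 has made 41% of its change in bond order. For the two bonds at nitrogen, C8-N1 has made 54% of its change in bond order, and N1-C7 has made 15% of its change in bond order. Over all of them, the four forming and breaking bonds have made 38% of their change in bond order on average. As to the position of the saddle point, the blind forecast that the transition state would be central does not hold: this is an early transition state.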